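The bonds to change in `O=[C:8]1[CH2:1][C:6](F)=[CH:5][C@@H:4](c2ccccc2)[O:9]1>>O=[C:8]=[O:9].F[C:6](=[CH2:1])/[CH:5]=[CH:4]/c1ccccc1` are two that break, C1-C8 and C4-O9, and none forms between atoms not yet bonded. The step drawn here, read from left to right, is a retro-hetero-Diels-Alder loss of carbon dioxide from a 3,6-dihydro-2-pyranone to a diene. The reactant is a six-membered ring of C8, C1, C6, C5, C4 and O9. C8 is a carbonyl carbon, joined to the ring oxygen O9 and to the methylene carbon C1. C6 carries the fluorine and is drawn double to C5, which has one hydrogen. C4 is a stereocentre: it bears a hydrogen and a phenyl group and is bonded to O9. The two breaks open the ring and give two molecules. One is carbon dioxide, built from C8, its carbonyl oxygen and O9, and O9-C8 rises to a double bond. The other is a diene with the fluorine on its inner carbon C6. C1-C6 rises to a double bond with a methylene end, C6-C5 drops to a single bond, and C5-C4 rises to a double bond, drawn trans, with the phenyl group on C4, which is a stereocentre no longer. Barriers are told in electronic energy, at B3LYP-D3(BJ)/def2-SVP; as its zero a barrier has the reactant at its lowest located minimum; nothing was optimised in a solvent model: the gas-phase geometries are kept, and the energy in such a model is computed on them as they are. For this step the calculation gives a barrier of 23.1 kcal/mol in a conductor-like polarizable continuum model of acetonitrile and of 24.2 kcal/mol in the SMD (solvation model based on density) continuum model of acetonitrile; the shift with the change of model is +1.1 kcal/mol. In the class as counted, 493 steps, the barrier shifts by a median of +0.7 kcal/mol, in eight of ten steps by +0.3 kcal/mol to +1.1 kcal/mol; this step is one of the counted; it lies at the upper edge of that span. When a further step of the class is taken up, the barrier in the conductor-like model of acetonitrile plus 0.7 kcal/mol serves as the estimate of the one in the SMD model of acetonitrile, plus or minus 0.4 kcal/mol, the farthest that the span runs from its median; such a margin leaves each model's own error aside; with 0.4 kcal/mol of margin on 0.7 kcal/mol, eight cases of ten share the sign of the shift, while its size runs from +0.3 kcal/mol to +1.1 kcal/mol. Worked through for this step, 23.1 kcal/mol plus 0.7 kcal/mol equals 23.8 kcal/mol; in the SMD model of acetonitrile the calculation finds 24.2 kcal/mol; the two lie 0.4 kcal/mol apart, inside the margin; without the 0.7 kcal/mol of the rule the gap is 1.1 kcal/mol.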